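`[CH:1]#[N+:9][CH2-:5].CCC[C:4]1=[CH:8]CCC1`

Two bonds have to be made, C1-C4 and C5-C8, in the reaction `[CH:1]#[N+:9][CH2-:5].CCC[C:4]1=[CH:8]CCC1>>CCC[C@:4]12CCC[C@H:8]1[CH2:5][N:9]=[CH:1]2`. No atom leaves, and every heavy atom of the two starting molecules stands again in the product. C4-C8 drops to a single bond.

The nitrile ylide `[CH:1]#[N+:9][CH2-:5]` is a chain of three heavy atoms, C1, N9 and C5. C1 carries one hydrogen and is drawn with a triple bond to N9, N9 bears the formal positive charge, and C5 is a methylene end with the formal negative charge. The alkene `CCC[C:4]1=[CH:8]CCC1` is a five-membered ring with one double bond and a propyl chain. That double bond joins C4 and C8; C4 carries the propyl chain, and C8 carries one hydrogen. The two ends of the double bond differ, and so do the two ends of the three-atom chain: C1 is joined to the carbon with the propyl chain, C5 to the carbon with the hydrogen.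

A new ring closes through C1, N9, C5, C8 and C4. The product `CCC[C@@:4]12[CH:1]=[N:9][CH2:5][C@@H:8]1CCC2` has two five-membered rings that share one bond. That shared bond is C4-C8. In the product, C4 is bonded to four carbon atoms, one of them C1, and N9 is drawn with a double bond to C1.

As drawn, from left to right, this step is a 1,3-dipolar cycloaddition of a nitrile ylide to an alkene.

Energies are given in electronic energy at B3LYP-D3(BJ)/def2-SVP in the gas phase and a barrier is counted from the complex of the two partners, unless something else is named. By bond order is meant the Wiberg bond order in the IAO basis, by charge the IAO charge.

The atoms to look at on the path are C1 and C4 on one side, C5 and C8 on the other. 25% into the stretch of the path in which the bonds change, the electronic energy at B3LYP-D3(BJ)/def2-SVP in the gas phase stands at 11.3 kcal/mol above the complex of the two partners; C1-C4 is 2.49 Å long (bond order 0.17), C5-C8 is 2.52 Å long (0.18).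

Where does the transition state lie? The transition state is reached at 31% of the stretch of the path in which the bonds change.

How high does it stand? The calculation gives a barrier of 11.7 kcal/mol above the complex of the two partners, in electronic energy at B3LYP-D3(BJ)/def2-SVP in the gas phase. Beside that figure stands a barrier of 13.6 kcal/mol above the complex of the two partners, in electronic energy at ωB97M-V/def2-TZVP//B3LYP-D3(BJ)/def2-SVP in the gas phase.

How far have the bond changes come at this saddle point? Judged by how far the bond changes have come at the transition state, 24% on average (under 40% early, over 60% late), the transition state is early; the per cent of the stretch says where it lies on the way, which is another measure.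

Which of the new bonds, C1-C4 or C5-C8, has come further at the transition state? At the transition state, C5-C8 and C1-C4 are about equally far along.

Do C1-C4 and C5-C8 change together over the whole stretch, or one after the other? Along the path C5-C8 and C1-C4 change together. The path has a single stage.

By which point of the stretch has each new bond made half of its change? C5-C8 has made half of its change by 48% of the stretch of the path in which the bonds change. C1-C4 has made half of its change by 51% of that stretch.

How long are C1-C4 and C5-C8 toward the close of the stretch? 96% into the stretch of the path in which the bonds change, the electronic energy at B3LYP-D3(BJ)/def2-SVP in the gas phase stands at 47.2 kcal/mol below the complex of the two partners; C1-C4 is 1.73 Å long (bond order 0.89), C5-C8 is 1.73 Å long (0.93). The path goes on beyond the point at 96% of that stretch: the energy there is still 16.7 kcal/mol above the minimum at the product end of the path. The step has a reaction energy of -63.9 kcal/mol between the minima at the two ends of the path, in electronic energy at B3LYP-D3(BJ)/def2-SVP in the gas phase. With the geometries unchanged, a better level, ωB97M-V/def2-TZVP, gives this step a reaction energy of -71.5 kcal/mol.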